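Question: for the hydrogen shift `C[CH:9](C)[C:6](N)=[N+:4]=[CH-:7]>>C[C:9](C)=[C:6](N)[N:4]=[CH2:7]`, how high is the barrier, and how does the number move when the same stationary points are evaluated with other functionals and basis sets?

Answer. Two bonds carry the event as drawn: C9-H9 breaks and C7-H9 forms. In the reactant `C[CH:9](C)[C:6](N)=[N+:4]=[CH-:7]` the hydrogen H9 sits on C9, the carbon that bears the two methyl groups. C9 is joined to C6, which also bears the amino group. C6 is doubly bonded to N4, which carries a formal positive charge, and N4 is doubly bonded to the terminal carbon C7, which carries a formal negative charge. In the product `C[C:9](C)=[C:6](N)[N:4]=[CH2:7]` both formal charges are gone, and the former H9 stands on C7. The skeleton adjusts in the same step: C6-C9 rises to a double bond, and C6-N4 drops to a single bond. The chain from C9 through C6 and N4 to C7 stays connected throughout, so the migrating hydrogen bridges its two ends, and at the saddle point the reacting atoms H9, C9, C6, N4 and C7 form a ring of five atoms.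

The saddle point and the minima on both sides were optimised at B3LYP-D3(BJ)/def2-SVP in the gas phase; every other level is a single point on those geometries. Two things are open. How high is the climb to the saddle point at each level? And what does the transfer give back at the product end?

One convention comes before any energy: unless something else is named, an energy here is an electronic energy at B3LYP-D3(BJ)/def2-SVP in the gas phase, and a barrier is counted from the minimum at the reactant end of the path.

For the height of the climb, on the geometries optimised at B3LYP-D3(BJ)/def2-SVP, the saddle point's and those of the minima on both sides, the barrier in electronic energy above the minimum at the reactant end of the path in the gas phase comes to 23.9 kcal/mol at B3LYP/def2-SVP, 24.8 kcal/mol at M06-2X/def2-TZVP, 22.1 kcal/mol at ωB97M-V/def2-TZVP and 23.1 kcal/mol at B3LYP-D3(BJ)/def2-SVP.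

Now the reaction energies, beginning with the geometry's own level. There the calculation gives a reaction energy of -25.1 kcal/mol in electronic energy between the minima at the two ends of the path at B3LYP-D3(BJ)/def2-SVP in the gas phase. With the dispersion term left out it gives a reaction energy of -24.6 kcal/mol in electronic energy between the minima at the two ends of the path at B3LYP/def2-SVP//B3LYP-D3(BJ)/def2-SVP in the gas phase. The next functional yields a reaction energy of -28.0 kcal/mol in electronic energy between the minima at the two ends of the path at M06-2X/def2-TZVP//B3LYP-D3(BJ)/def2-SVP in the gas phase. The remaining one yields a reaction energy of -28.0 kcal/mol in electronic energy between the minima at the two ends of the path at ωB97M-V/def2-TZVP//B3LYP-D3(BJ)/def2-SVP in the gas phase.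

What remains is the shift of the barrier against the geometry's own level, taken in the same order of levels. According to the calculation, going from B3LYP-D3(BJ)/def2-SVP to B3LYP/def2-SVP//B3LYP-D3(BJ)/def2-SVP, in electronic energy in the gas phase, moves the barrier, counted from the minimum at the reactant end of the path, by 0.7 kcal/mol, which counts as about the same. Then, going from B3LYP-D3(BJ)/def2-SVP to M06-2X/def2-TZVP//B3LYP-D3(BJ)/def2-SVP, in electronic energy in the gas phase, raises the barrier, counted from the minimum at the reactant end of the path, by 1.7 kcal/mol. Finally, going from B3LYP-D3(BJ)/def2-SVP to ωB97M-V/def2-TZVP//B3LYP-D3(BJ)/def2-SVP, in electronic energy in the gas phase, moves the barrier, counted from the minimum at the reactant end of the path, by 1.0 kcal/mol, which counts as about the same.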